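To see which bonds have to be made and broken, and between which named atoms, start from the drawn reaction: `CS(=O)(=O)/[CH:7]=[CH:3]/C.FC(F)(F)[C:2](=[O:6])[O:8][OH:10]>>CS(=O)(=O)[C@H:7]1[C@H:3](C)[O:10]1.FC(F)(F)[C:2]([OH:6])=[O:8]`. The step drawn here, read from left to right, is an epoxidation of an alkene by a peracid (the Prilezhaev reaction).

C3-O10, C7-O10 and H10-O6 have to be made; O10-O8 and O10-H10 have to be broken. The alkene is `CS(=O)(=O)/[CH:7]=[CH:3]/C`. Its double bond C3-C7 is drawn trans, and each of its two carbons carries one hydrogen. C7 bears a methylsulfonyl group, whose sulfur carries two oxygens and a methyl group. C3 bears a methyl group. The oxidant is `FC(F)(F)[C:2](=[O:6])[O:8][OH:10]`, trifluoroperacetic acid. Its chain runs from the trifluoromethyl group to the carbonyl carbon C2, which has O6 as its doubly bonded oxygen, then on to O8 and to the terminal O10, which carries H10. O8 and O10 make up the peroxide link.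

O10 leaves the peracid: O10-O8 breaks, and O10-H10 breaks as well. O10 ends up bonded to both alkene carbons: C3-O10 forms, C7-O10 forms, and C3-C7 drops to a single bond. H10 goes to the carbonyl oxygen O6: H10-O6 forms. C2-O6 drops to a single bond, and O8-C2 rises to a double bond.

What is new in `C[C@@H]1O[C@H]1S(C)(=O)=O` is a three-membered ring of two carbons and one oxygen, an epoxide, with the methylsulfonyl group on one ring carbon and the methyl group on the other. The other product is trifluoroacetic acid, `O=C(O)C(F)(F)F`.

Counted from the separated molecules: electronic energies, gas phase, geometries from B3LYP-D3(BJ)/def2-SVP throughout. This step's barrier is 24.5 kcal/mol at M06-2X/def2-TZVP and 20.2 kcal/mol at ωB97M-V/def2-TZVP: it moves by -4.3 kcal/mol. The class's own record, 149 steps computed alike: a median move of -3.9 kcal/mol, eight of ten from -4.4 kcal/mol to -3.1 kcal/mol: this step lies inside that span. For a next step of this class computed alike: add the class's median to the barrier at M06-2X/def2-TZVP and allow for 0.8 kcal/mol: so near the sum came to the barrier at ωB97M-V/def2-TZVP in eight of ten or more of these steps. For this step too the sum came within the allowance: 20.6 kcal/mol, 0.4 kcal/mol from its barrier at ωB97M-V/def2-TZVP.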